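In `C/[CH:4]=[CH:6]/[CH2:5][O:3]/[CH:9]=[CH:1]/Br` an oxygen atom, O3, links two unsaturated arms. On one side it is bonded to the methylene carbon C5, which is followed by the double bond between C6 and C4, and C4 carries a methyl group. On the other side O3 is bonded to C9, which is doubly bonded to C1, and C1 carries the bromine atom. In the product `C[C@@H:4]([CH:6]=[CH2:5])[C@H:1](Br)[CH:9]=[O:3]` the two far ends are joined. C1-C4 forms and O3-C5 breaks. C9-O3 rises to a double bond and gives the aldehyde group, and C5-C6 rises to a double bond and gives the vinyl end. C1-C9 drops to a single bond, and C6-C4 drops to a single bond. Both C1 and C4 become stereocentres, one with the bromine and one with the methyl group. The reacting atoms form a ring of six atoms at the transition state, in a boat shape. How high does this saddle point lie, and how does the answer depend on what is counted as the barrier? A convention comes first: barriers are counted from the reactant at its lowest located minimum; unless something else is named they are given in electronic energy, in the gas phase, at ωB97M-V/def2-TZVP//B3LYP-D3(BJ)/def2-SVP. Under this convention the saddle point gives a 34.4 kcal/mol barrier in electronic energy above the reactant at its lowest located minimum at ωB97M-V/def2-TZVP//B3LYP-D3(BJ)/def2-SVP in the gas phase. What do the vibrations of the nuclei add to this number? With the zero-point term the result is a 32.5 kcal/mol barrier in electronic energy with zero-point energy above the reactant at its lowest located minimum at ωB97M-V/def2-TZVP//B3LYP-D3(BJ)/def2-SVP in the gas phase. Thermal terms then lead to a 32.2 kcal/mol barrier in enthalpy above the reactant at its lowest located minimum at ωB97M-V/def2-TZVP//B3LYP-D3(BJ)/def2-SVP in the gas phase. The free energy of activation is the difference in free energy between the saddle point and the reactant, and it is the quantity that enters the rate constant in transition state theory. In its harmonic form the calculation finds a 33.4 kcal/mol barrier in free energy (harmonic, 1 atm) above the reactant at its lowest located minimum at ωB97M-V/def2-TZVP//B3LYP-D3(BJ)/def2-SVP in the gas phase. With the other treatment of the soft vibrations it becomes a 33.1 kcal/mol barrier in free energy (low modes after Grimme, 1 atm) above the reactant at its lowest located minimum at ωB97M-V/def2-TZVP//B3LYP-D3(BJ)/def2-SVP in the gas phase. For the other standard state the value is a 33.1 kcal/mol barrier in free energy (low modes after Grimme, 1 M) above the reactant at its lowest located minimum at ωB97M-V/def2-TZVP//B3LYP-D3(BJ)/def2-SVP in the gas phase. What do other levels give for the same geometries? Set side by side, on the geometries optimised at B3LYP-D3(BJ)/def2-SVP, the saddle point's and those of the minima on both sides, the barrier in electronic energy above the reactant at its lowest located minimum in the gas phase comes to 27.1 kcal/mol at B3LYP-D3(BJ)/def2-SVP, 36.6 kcal/mol at M06-2X/6-31G(d), 36.2 kcal/mol at M06-2X/def2-TZVP, 35.5 kcal/mol at ωB97X-D/def2-SVP and 34.4 kcal/mol at ωB97M-V/def2-TZVP. Against the geometry's own level, in electronic energy in the gas phase, the change from B3LYP-D3(BJ)/def2-SVP to M06-2X/6-31G(d)//B3LYP-D3(BJ)/def2-SVP raises the barrier, counted from the reactant at its lowest located minimum, by 9.5 kcal/mol. With the other basis set, in electronic energy in the gas phase, the change from B3LYP-D3(BJ)/def2-SVP to M06-2X/def2-TZVP//B3LYP-D3(BJ)/def2-SVP raises the barrier, counted from the reactant at its lowest located minimum, by 9.1 kcal/mol. For the remaining functional, in electronic energy in the gas phase, the change from B3LYP-D3(BJ)/def2-SVP to ωB97X-D/def2-SVP//B3LYP-D3(BJ)/def2-SVP raises the barrier, counted from the reactant at its lowest located minimum, by 8.4 kcal/mol. What does a surrounding medium do to the barrier? For the first model, going from the gas phase to a conductor-like polarizable continuum model of acetonitrile at B3LYP-D3(BJ)/def2-SVP, in electronic energy, lowers the barrier, counted from the reactant at its lowest located minimum, by 1.4 kcal/mol. In the second model of the same solvent, going from the gas phase to the SMD (solvation model based on density) continuum model of acetonitrile at B3LYP-D3(BJ)/def2-SVP, in electronic energy, moves the barrier, counted from the reactant at its lowest located minimum, by 0.8 kcal/mol, which counts as about the same. For the other solvent, going from the gas phase to a conductor-like polarizable continuum model of toluene at B3LYP-D3(BJ)/def2-SVP, in electronic energy, moves the barrier, counted from the reactant at its lowest located minimum, by 0.8 kcal/mol, which counts as about the same. Finally, going from the gas phase to the SMD (solvation model based on density) continuum model of toluene at B3LYP-D3(BJ)/def2-SVP, in electronic energy, moves the barrier, counted from the reactant at its lowest located minimum, by 0.3 kcal/mol, which counts as about the same.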